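Question: how high is the barrier for the ring closure `C[C:6](=[CH:2]/N)/[C:9](C)=[C:3](/C)N>>C[C:6]1=[C:9](C)[C:3](C)(N)[CH:2]1N`, and how does the number differ between the levels applied to the same set of optimised geometries?

Answer. The reactant `C[C:6](=[CH:2]/N)/[C:9](C)=[C:3](/C)N` is an open chain of four reacting carbons, C2, C6, C9 and C3, drawn with two double bonds and one single bond between them. C2 carries an amino group and a hydrogen. C6 and C9 each carry a methyl group. C3 carries both a methyl group and an amino group. The two chain ends, C2 and C3, are unconnected in the reactant. In the product `C[C:6]1=[C:9](C)[C:3](C)(N)[CH:2]1N` they are joined, so the new bond C3-C2 forms and a carbocycle of four members results. The remaining bonds are redrawn in the same step. C9-C3 drops to a single bond. C6-C2 drops to a single bond. C9-C6 rises to a double bond. C3 ends as a carbon with four substituents other than hydrogen, and C2 ends next to it with its amino group and its hydrogen.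

At the saddle point the reacting atoms form a ring of four atoms. Its geometry, and those of the minima on both sides, were found at B3LYP-D3(BJ)/def2-SVP; every other level is a single point on these geometries.

Two questions are open. How high is the barrier of this closure? By how much does the number differ from one level to another?

A convention comes before the energies: unless something else is named, an energy here is an electronic energy at B3LYP-D3(BJ)/def2-SVP in the gas phase, and a barrier is counted from the minimum at the reactant end of the path. With that settled, on the geometries optimised at B3LYP-D3(BJ)/def2-SVP, the saddle point's and those of the minima on both sides, the barrier in electronic energy above the minimum at the reactant end of the path in the gas phase comes to 53.1 kcal/mol at B3LYP-D3(BJ)/def2-SVP, 53.6 kcal/mol at B3LYP/def2-SVP, 59.4 kcal/mol at M06-2X/def2-TZVP and 58.2 kcal/mol at ωB97M-V/def2-TZVP.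

Start with the geometry's own level and its dispersion term: at B3LYP-D3(BJ)/def2-SVP, in electronic energy, the D3(BJ) dispersion term moves the barrier, counted from the minimum at the reactant end of the path, by 0.5 kcal/mol, which counts as about the same. Between reactant and product, the energy balance is an 11.6 kcal/mol reaction energy in electronic energy between the minima at the two ends of the path at B3LYP-D3(BJ)/def2-SVP in the gas phase. Leaving the dispersion term out, the same balance is an 11.1 kcal/mol reaction energy in electronic energy between the minima at the two ends of the path at B3LYP/def2-SVP//B3LYP-D3(BJ)/def2-SVP in the gas phase.

Next come the two levels with the triple-zeta basis set. For the first of them, in electronic energy in the gas phase, the change from B3LYP-D3(BJ)/def2-SVP to M06-2X/def2-TZVP//B3LYP-D3(BJ)/def2-SVP raises the barrier, counted from the minimum at the reactant end of the path, by 6.3 kcal/mol. The balance between the two minima is here a 10.7 kcal/mol reaction energy in electronic energy between the minima at the two ends of the path at M06-2X/def2-TZVP//B3LYP-D3(BJ)/def2-SVP in the gas phase. For the second, in electronic energy in the gas phase, the change from B3LYP-D3(BJ)/def2-SVP to ωB97M-V/def2-TZVP//B3LYP-D3(BJ)/def2-SVP raises the barrier, counted from the minimum at the reactant end of the path, by 5.1 kcal/mol. The closure comes out there with an 8.3 kcal/mol reaction energy in electronic energy between the minima at the two ends of the path at ωB97M-V/def2-TZVP//B3LYP-D3(BJ)/def2-SVP in the gas phase.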